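Groups first, in the reactant `Fc1ccccc1/[CH:5]=[CH:6]\[CH2:3][SiH3:2]`: the silicon Si2 sits on the methylene carbon C3, and C5, at the other end of the alkene, carries an ortho-fluorophenyl ring. The product is `Fc1ccccc1[C@@H:5]([CH:6]=[CH2:3])[SiH3:2]`. The step drawn here, read from left to right, is a 1,3-silyl shift of an allylsilane.

Reactant side: C5 and C6 are the double-bonded pair, each with one hydrogen. The aryl ring on C5 and the methylene C3 on C6 are drawn cis. C3 holds two hydrogens besides Si2 and C6, and Si2 carries three hydrogens. The fluorine stands on the ring carbon next to the one bonded to C5.

Product side: C5 is a stereocentre, drawn with one defined configuration, and it bears four different groups: a hydrogen, the aryl ring, the silyl group and a vinyl group. C6 is the inner carbon of that vinyl group, with one hydrogen, and C3 is its methylene end, with two. The Si2-C5 bond is new on the product side, and the Si2-C3 bond is gone. C3-C6 rises to a double bond. C6-C5 drops to a single bond.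

The comparison is of electronic energies in the gas phase; each reaction energy is taken between the reactant and the product, each at its lowest located minimum; both levels are run on one set of geometries, from B3LYP-D3(BJ)/def2-SVP. From B3LYP/def2-SVP to B3LYP-D3(BJ)/def2-SVP this step's reaction energy goes from 6.0 kcal/mol to 4.6 kcal/mol, a shift of -1.4 kcal/mol. Among the 227 steps counted for this class, shifts run from -2.8 kcal/mol to -0.7 kcal/mol in eight cases of ten, with a median of -2.0 kcal/mol; among those counted, this step lies inside that span. For a further step of this class, take 2.0 kcal/mol off its reaction energy at B3LYP/def2-SVP to estimate the one at B3LYP-D3(BJ)/def2-SVP, with a margin of 1.3 kcal/mol, as far as that span reaches from the median; that margin is on the change of level alone. Worked on this step, 6.0 kcal/mol less 2.0 kcal/mol makes 4.0 kcal/mol, against 4.6 kcal/mol at B3LYP-D3(BJ)/def2-SVP; 0.6 kcal/mol apart, inside the margin.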